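Look first at what sits on the reacting atoms. The alcohol `[CH3:5][OH:9]` is small: C5 carries H5 and two further hydrogens, and its oxygen O9 carries H9. The other molecule, `[O:4]=[CH:3]C1CC1`, is an aldehyde with a three-membered carbon ring. That ring is attached directly to the carbonyl carbon C3, and O4 is double-bonded to C3. The step is drawn as `[CH3:5][OH:9].C1CC1[CH:3]=[O:4]>>[CH2:5]=[O:9].C1CC1[CH2:3][OH:4]`. Reading across the arrow, H5 moves from C5 to C3 and H9 moves from O9 to O4. H5-C3 forms and H9-O4 forms, while H5-C5 breaks and O9-H9 breaks. C5-O9 rises to a double bond and C3-O4 drops to a single bond, which leaves `C=O` and `OCC1CC1`. The step drawn here, read from left to right, is an uncatalysed transfer of two hydrogens from an alcohol to a carbonyl group.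

The forecaster reasoned that with no metal or acid present the transfer would be costly. It thought H5-C5 would be strong and would have to be paid for before H5-C3 offered much in return. It reasoned that no alkyl group on C5 would ease the partial positive charge there. It also thought the ring on C3 would feed electron density into the carbonyl and make C3 slightly less willing to take H5. It concluded that these costs would push the barrier up. The forecaster judged that H5 would start to leave C5 first, because positive charge on C5 would drive H9 toward O4. It therefore expected H5-C5 to change before H5-C3. The forecaster expected a central transition state and a path in one stage with no hidden intermediate.

Now to the calculation. The level is B3LYP-D3(BJ)/def2-SVP in the gas phase and the energies are given in electronic energy, unless something else is named; a barrier is counted from the complex of the two partners. The bond orders are of Wiberg's kind, in the IAO basis and the charges are IAO charges.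

Where does the transition state lie? The transition state lies at 47% of the stretch of the path in which the bonds change. Watch H5 between C5 and C3, and H9 between O9 and O4: at 47% of the stretch of the path in which the bonds change the electronic energy at B3LYP-D3(BJ)/def2-SVP in the gas phase is 36.6 kcal/mol above the complex of the two partners, with H5-C3 at 1.35 Å (bond order 0.46), H9-O4 at 1.15 Å (0.48), H5-C5 at 1.34 Å (0.47), O9-H9 at 1.24 Å (0.39). The calculation gives a 40.7 kcal/mol barrier in electronic energy above the complex of the two partners at ωB97M-V/def2-TZVP//B3LYP-D3(BJ)/def2-SVP in the gas phase for this climb. Beside it stands a 36.6 kcal/mol barrier in electronic energy above the complex of the two partners at B3LYP-D3(BJ)/def2-SVP in the gas phase. The blind forecast of 40.0 kcal/mol for the barrier in electronic energy above the complex of the two partners at B3LYP-D3(BJ)/def2-SVP in the gas phase lies 3.4 kcal/mol over the calculated value.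

Do the bonds change together or one after the other? Along the path H9-O4 and H5-C3 change together. Turning to the two carbons that share H5, the blind forecast that H5-C5 would change before H5-C3 along the path stays open: the calculation does not settle it. The blind forecast that the transition state would be central holds: the four forming and breaking bonds have made 52% of their change in bond order at the transition state, on average: by that measure (under 40% early, over 60% late) it is central; where it lies on the way, in per cent of the stretch, is another measure. The blind forecast that the path would run in one stage holds: the path has a single stage.

Now watch H5 and H9 on the other side of the transition state: at 76% of the stretch of the path in which the bonds change the electronic energy at B3LYP-D3(BJ)/def2-SVP in the gas phase is 25.6 kcal/mol above the complex of the two partners, with H5-C3 at 1.12 Å (bond order 0.83), H9-O4 at 0.98 Å (0.74), H5-C5 at 1.72 Å (0.11), O9-H9 at 1.57 Å (0.13). At 76% of that stretch the path is not yet at its end: the energy there lies 12.3 kcal/mol above the minimum at the product end of the path. Last comes a reaction energy of 13.3 kcal/mol in electronic energy between the minima at the two ends of the path at B3LYP-D3(BJ)/def2-SVP in the gas phase.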